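`C[CH:9](C)[B:3]1OCCO1.C[C:4](=[O:8])[OH:6]`

On the board we have boron B3 carrying the isopropyl carbon C9 and two oxygens of a five-membered ring. Beside it stands acetic acid, whose carbon C4 bears the carbonyl oxygen O8 and the hydroxyl oxygen O6, with H6 on O6. Written out, the step is `C[CH:9](C)[B:3]1OCCO1.C[C:4](=[O:8])[OH:6]>>C[CH2:9]C.C[C:4]([O:8][B:3]1OCCO1)=[O:6]`.

As drawn, from left to right, this step is a protonolysis of a carbon-boron bond by a carboxylic acid through a six-membered ring.

We see B3-O8 and C9-H6 form, while B3-C9 and H6-O6 break. In the same step, O6-C4 gains double-bond character and C4-O8 drops to a single bond.

What should this exchange of bonds be worth? The forecaster reasoned that the boron-oxygen bond gained should be considerably stronger than the boron-carbon bond lost. It reasoned that the new carbon-hydrogen bond should be somewhat weaker than the oxygen-hydrogen bond consumed, and that the first difference should outweigh the second. It thought the oxygen left on boron would add some stabilization by donating lone-pair density into the empty boron orbital. It expected the step to run clearly downhill.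

And the climb? The forecaster argued that C9 would offer no group able to stabilize negative charge during the proton transfer. It judged that boron with its two ring oxygens would be a weak acceptor that would hold the carbonyl oxygen only loosely. It also expected the hydrogen to migrate between two atoms far apart. The forecaster concluded that these features would make the transfer costly even with the six-membered arrangement.

Let us settle the terms first: the level is ωB97M-V/def2-TZVP//B3LYP-D3(BJ)/def2-SVP in the gas phase and the energies are given in electronic energy, unless something else is named; a barrier is counted from the separated molecules. The calculation finds a 25.9 kcal/mol barrier in electronic energy above the separated molecules at ωB97M-V/def2-TZVP//B3LYP-D3(BJ)/def2-SVP in the gas phase. On the height of that saddle point, the blind forecast of 35.0 kcal/mol for the barrier in electronic energy above the separated molecules at ωB97M-V/def2-TZVP//B3LYP-D3(BJ)/def2-SVP in the gas phase was 9.1 kcal/mol too high.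

Now we walk through the kinds of energy. Zero-point energy is the vibrational energy that a molecule keeps even in its lowest state. With that term we write a 24.4 kcal/mol barrier in electronic energy with zero-point energy above the separated molecules at ωB97M-V/def2-TZVP//B3LYP-D3(BJ)/def2-SVP in the gas phase. Next comes a 23.8 kcal/mol barrier in enthalpy above the separated molecules at ωB97M-V/def2-TZVP//B3LYP-D3(BJ)/def2-SVP in the gas phase. The step to free energy brings us to a 38.6 kcal/mol barrier in free energy (harmonic, 1 atm) above the separated molecules at ωB97M-V/def2-TZVP//B3LYP-D3(BJ)/def2-SVP in the gas phase. Treating the low modes gives a 38.4 kcal/mol barrier in free energy (low modes after Grimme, 1 atm) above the separated molecules at ωB97M-V/def2-TZVP//B3LYP-D3(BJ)/def2-SVP in the gas phase. The change of standard state takes us to a 36.5 kcal/mol barrier in free energy (low modes after Grimme, 1 M) above the separated molecules at ωB97M-V/def2-TZVP//B3LYP-D3(BJ)/def2-SVP in the gas phase. Beside it stands a 36.7 kcal/mol barrier in free energy (harmonic, 1 M) above the separated molecules at ωB97M-V/def2-TZVP//B3LYP-D3(BJ)/def2-SVP in the gas phase.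

Where does the step lead? The products arrive with a reaction energy of -19.6 kcal/mol in electronic energy between the separate, relaxed molecules of the two sides at ωB97M-V/def2-TZVP//B3LYP-D3(BJ)/def2-SVP in the gas phase. The blind forecast of -16.0 kcal/mol for the reaction energy in electronic energy between the separate, relaxed molecules of the two sides at ωB97M-V/def2-TZVP//B3LYP-D3(BJ)/def2-SVP in the gas phase was 3.6 kcal/mol too high. The path has a reaction energy of -13.1 kcal/mol in electronic energy between the minima at the two ends of the path at ωB97M-V/def2-TZVP//B3LYP-D3(BJ)/def2-SVP in the gas phase. We also have a reaction energy of -12.7 kcal/mol in electronic energy between the minima at the two ends of the path at B3LYP-D3(BJ)/def2-SVP in the gas phase.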